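`F[C:1]1=[C:6](Cl)[CH2:3][C:7](=[O:4])[CH2:2]1>>[O+:4]#[C-:7].F[C:1](=[CH2:2])[C:6](Cl)=[CH2:3]`

`Cl[C:1]1=[C:6](Cl)[CH2:3][C:7](=[O:4])[CH2:2]1>>[O+:4]#[C-:7].Cl[C:1](=[CH2:2])[C:6](Cl)=[CH2:3]`

As drawn, from left to right, either reaction is a cheletropic loss of carbon monoxide from a cyclic ketone to a diene.

Both reactions start from a cyclic ketone with a five-membered ring. C7 is the carbonyl carbon, with O4 on it, flanked by the methylene carbons C2 and C3; opposite it in the ring lies the C1-C6 double bond. C6 bears a chlorine in both. Two bonds break, C2-C7 and C3-C7, and C7 leaves with O4 as carbon monoxide. No bond forms between atoms that were apart. C2-C1 rises to a double bond, C6-C3 rises to a double bond, C7-O4 rises to a triple bond, and C1-C6 drops to a single bond. The one group that is changed sits on C1: fluorine in the fluoro member, chlorine in the chloro member. C1 is bonded to C2, which loses its bond to C7, and C1 holds neither broken bond itself. Each member gives carbon monoxide and an open-chain diene carrying that group on C1 and chlorine on C6, with C2 and C3 as methylene ends.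

Two barriers that lie 1.0 kcal/mol or less apart count as too close to call; all barriers here are electronic energies from one level, B3LYP-D3(BJ)/def2-SVP; a barrier means, for both members, the height above the reactant at its lowest located minimum; the energies in both media rest on the geometries optimised in the gas phase.

The fluoro member comes to a barrier of 53.9 kcal/mol in the gas phase, the chloro member to one of 55.7 kcal/mol: the two lie 1.8 kcal/mol apart, and the fluoro member has the lower barrier.

The fluoro member's barrier stands at 54.9 kcal/mol and the chloro member's at 56.6 kcal/mol in a conductor-like polarizable continuum model of toluene; between the two lies a gap of 1.7 kcal/mol, the fluoro member being the lower.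

Set against the gas phase, the conductor-like model of toluene moves the fluoro member's barrier by +1.0 kcal/mol and the chloro member's by +0.9 kcal/mol; taken as the chloro member's barrier less the fluoro member's, the gap is +1.8 kcal/mol in the gas phase and +1.7 kcal/mol in the conductor-like model of toluene, a move of 0.1 kcal/mol.

Across 320 counted pairs of 264 reactions in this class, barriers move by 1.1 kcal/mol in the median, gaps by 0.1 kcal/mol, each taken without its sign; in eight of ten pairs the gap moves by 0.3 kcal/mol at most; of the 131 pairs with a called gap in the gas phase the order is the same in the conductor-like model of toluene for 122, the other way round for none and too close to call for 9; the class's count takes in this pair too.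

Should a further pair of this class come up, take the gap in the gas phase as the estimate of the gap in the conductor-like model of toluene, usually to within 0.3 kcal/mol; a single barrier is another matter: its median move, 1.1 kcal/mol, is at least twice the gap's, 0.1 kcal/mol; these numbers leave aside how near the continuum model comes to the truth.

The gap of this pair moves by 0.1 kcal/mol, which lies within the 0.3 kcal/mol that covers eight cases of ten; the pair's order holds: the fluoro member has the lower barrier in the gas phase and in the conductor-like model of toluene.

How often such an estimate holds was counted on some computed cases of the class; for further cases it may hold less often.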